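Question: in what sequence do the bonds change in the step `C1C[CH:7]1[C:5](=[O:9])[N-:2][Cl:3]>>C1C[CH:7]1[N:2]=[C:5]=[O:9].[Cl-:3]`, and how high is its barrier?

Answer: at the reactant end of the path stands the anion. N2 carries the formal negative charge and is bonded to C5 and to Cl3. C5 is the carbonyl carbon: it bears O9 and is joined to C7. C7 bears one hydrogen and belongs to the three-membered ring, whose other two atoms are unlabelled methylene carbons. The step drawn here, read from left to right, is a Hofmann rearrangement of an N-haloamide anion to an isocyanate and a halide ion.

Now compare the two sides as drawn. C7 is bonded to C5 on the left and to N2 on the right. On the right, Cl3 stands alone as the chloride ion, and the formal negative charge is now on it. So C7-N2 forms, C7-C5 breaks and N2-Cl3 breaks: one bond forms and two break. C5-N2 rises to a double bond. The three-membered ring is the same on both sides.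

Three things are open: where the transition state lies, how high it stands, and in what sequence the bonds change. For the energies, the level is B3LYP-D3(BJ)/ma-def2-SVP (with p functions on hydrogen) in a conductor-like polarizable continuum model of water and the energies are given in electronic energy, unless something else is named; a barrier is counted from the minimum at the reactant end of the path; the geometries were optimised in that medium too. For bonds and atoms, the charges are IAO charges and the bond orders are of Wiberg's kind, in the IAO basis.

Where does the transition state lie? The transition state comes at 37% of the stretch of the path in which the bonds change. The bonds to read at this point are C7-N2, C7-C5 and N2-Cl3: 37% into the stretch of the path in which the bonds change, the electronic energy at B3LYP-D3(BJ)/ma-def2-SVP (with p functions on hydrogen) in a conductor-like polarizable continuum model of water stands at 14.7 kcal/mol above the minimum at the reactant end of the path; C7-N2 is 2.00 Å long (bond order 0.31), C7-C5 is 1.63 Å long (0.66), N2-Cl3 is 2.44 Å long (0.31).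

How high is the barrier? The computed step has a 14.7 kcal/mol barrier in electronic energy above the minimum at the reactant end of the path at B3LYP-D3(BJ)/ma-def2-SVP (with p functions on hydrogen) in a conductor-like polarizable continuum model of water. Beside it stands a 21.7 kcal/mol barrier in electronic energy above the minimum at the reactant end of the path at ωB97M-V/def2-TZVP//B3LYP-D3(BJ)/ma-def2-SVP (with p functions on hydrogen) in a conductor-like polarizable continuum model of water.

How far have the bond changes come at the transition state? Judged by how far the bond changes have come at the transition state, 42% on average (under 40% early, over 60% late), the transition state is central; the per cent of the stretch says where it lies on the way, which is another measure.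

The path runs in one stage. Do the three drawn bonds change together or one after the other? Along the path N2-Cl3 changes before C7-N2, and along the path N2-Cl3 changes before C7-C5. And how do the two bonds at C7 stand to each other? Along the path C7-C5 and C7-N2 change together. Each bond has its own place on the path: N2-Cl3 is half changed at 30% of the stretch of the path in which the bonds change, C7-N2 is half changed at 50% of that stretch, and C7-C5 is half changed at 50% of that stretch.

Now read C7-N2, C7-C5 and N2-Cl3 again: 100% into the stretch of the path in which the bonds change, the electronic energy at B3LYP-D3(BJ)/ma-def2-SVP (with p functions on hydrogen) in a conductor-like polarizable continuum model of water stands at 28.8 kcal/mol below the minimum at the reactant end of the path; C7-N2 is 1.48 Å long (bond order 0.91), C7-C5 is 2.15 Å long (0.05), N2-Cl3 is 3.06 Å long (0.01).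

At 100% of that stretch the path is not yet at its end: the energy there lies 16.0 kcal/mol above the minimum at the product end of the path. The calculation gives a -44.8 kcal/mol reaction energy in electronic energy between the minima at the two ends of the path at B3LYP-D3(BJ)/ma-def2-SVP (with p functions on hydrogen) in a conductor-like polarizable continuum model of water. On the same geometries the more reliable ωB97M-V/def2-TZVP gives this step a reaction energy of -36.4 kcal/mol.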